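Consider the ring `CC(C)O[C:2]1=[CH:3][CH2:8][N:6]=[N:4][CH2:9]1`. An isopropoxy group stands on C2, one end of the ring's carbon-carbon double bond, and C3, the other end, carries a single hydrogen. Each of these two carbons has a methylene neighbour: C9 is joined to C2, and C8 to C3. The methylene carbons hold the nitrogen pair, C9 through N4 and C8 through N6, and the double bond between N4 and N6 completes a six-membered ring. The oxygen-bearing carbon is thus a direct neighbour of C9 and lies two bonds from C8. In the step, C8-N6 and C9-N4 break, and the ring gives dinitrogen and the diene `[CH2:8]=[CH:3][C:2](=[CH2:9])OC(C)C`. C8-C3 and C2-C9 rise to double bonds, C3-C2 drops to a single bond, and N4-N6 ends as the triple bond of dinitrogen.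

The saddle point of this step and the minima on both sides were optimised at B3LYP-D3(BJ)/def2-SVP, and every other level here is a single point on those geometries. How high is the barrier to this loss of dinitrogen? How far does the number differ from level to level? And what of the energy of the whole reaction? What follows is electronic energy at B3LYP-D3(BJ)/def2-SVP in the gas phase wherever nothing else is named, with each barrier counted from the reactant at its lowest located minimum.

The shifts come ahead of the barriers themselves. One single point keeps the name of the geometry's functional and carries another basis set: in electronic energy in the gas phase, the change from B3LYP-D3(BJ)/def2-SVP to B3LYP/6-31G(d)//B3LYP-D3(BJ)/def2-SVP moves the barrier, counted from the reactant at its lowest located minimum, by 0.7 kcal/mol, which counts as about the same (this shift includes the effect of dropping the dispersion correction). The other two single points share one basis set and carry different functionals. For the first of these, in electronic energy in the gas phase, the change from B3LYP-D3(BJ)/def2-SVP to M06-2X/def2-TZVP//B3LYP-D3(BJ)/def2-SVP raises the barrier, counted from the reactant at its lowest located minimum, by 2.3 kcal/mol. For the second, in electronic energy in the gas phase, the change from B3LYP-D3(BJ)/def2-SVP to PBE0-D3(BJ)/def2-TZVP//B3LYP-D3(BJ)/def2-SVP raises the barrier, counted from the reactant at its lowest located minimum, by 2.5 kcal/mol.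

Now the barriers themselves, in the same order of levels. With the saddle point and the minima on both sides kept as optimised at B3LYP-D3(BJ)/def2-SVP, the barrier in electronic energy above the reactant at its lowest located minimum in the gas phase comes to 13.0 kcal/mol at B3LYP-D3(BJ)/def2-SVP, 12.3 kcal/mol at B3LYP/6-31G(d), 15.3 kcal/mol at M06-2X/def2-TZVP and 15.5 kcal/mol at PBE0-D3(BJ)/def2-TZVP.

The reaction as a whole remains. For the ring going to the diene and dinitrogen, the calculation arrives at a reaction energy in electronic energy between the separate, relaxed molecules of the two sides at B3LYP-D3(BJ)/def2-SVP in the gas phase that comes to -32.2 kcal/mol. Beside it stands a reaction energy in electronic energy between the separate, relaxed molecules of the two sides at B3LYP/6-31G(d)//B3LYP-D3(BJ)/def2-SVP in the gas phase that comes to -34.1 kcal/mol. The remaining single points give a reaction energy in electronic energy between the separate, relaxed molecules of the two sides at M06-2X/def2-TZVP//B3LYP-D3(BJ)/def2-SVP in the gas phase that comes to -37.9 kcal/mol, and a reaction energy in electronic energy between the separate, relaxed molecules of the two sides at PBE0-D3(BJ)/def2-TZVP//B3LYP-D3(BJ)/def2-SVP in the gas phase that comes to -28.1 kcal/mol.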